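Let us start with what the forecaster could see, and what not. On the board were the two structures, `N1[C@H:9]([C:8]#[CH:3])[C@@H:4]1[C:5]#[N:7]` going to `N1[CH:9]=[C:8]=[CH:3][N:7]=[C:5]=[CH:4]1`, the list of bonds that change, the level and the medium. No number of the calculation was on the board.

What can we read off the drawing ourselves? The reactant is a small ring of one nitrogen and two carbons, C9 and C4. C9 carries the ethynyl group, C8 and C3, and C4 carries the cyano group, C5 and N7. In the step C9-C4 breaks and C3-N7 forms. At the transition state the reacting atoms C3, C8, C9, C4, C5 and N7 form a ring of six atoms. The nitrogen of the small ring stays joined to C9 and C4 in the product. In the product C8 and C5 each stand between two double bonds as drawn.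

Now the reasoning. The forecaster reasoned that the opening of the small ring should help the step along. It reasoned that the two cumulated units would prefer to be linear and would sit badly in the new ring. It thought that giving up two triple bonds should cost a good deal as well. The forecaster concluded that the product would lie above the reactant, and that the transition state should therefore look like the product. It expected C9-C4 to be opened wide at that point, and it expected C3-N7 to be drawn in close to its final length. The forecaster argued that C3 and N7 would start apart on the two arms of the small ring, so both triple bonds would have to bend before bonding could begin. In the forecaster's view that bending would add to the barrier and would push the transition state further toward the product side.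

Next we turn to the calculation, geometry before energy. The path has a single stage. At the saddle point the calculation gives 1.80 Å for C3-N7 and 1.92 Å for C9-C4 at the transition state. For reference it gives C9-C4 measuring 1.51 Å at the reactant end of the path and C3-N7 measuring 1.42 Å at the product end of the path.

How far have the bonds changed there? A word on conventions: charges are IAO charges and bond orders are Wiberg bond orders in the IAO basis, at B3LYP-D3(BJ)/def2-SVP. By the calculation, C3-N7 stands at 50% of its change in bond order at the transition state, and C9-C4 stands at 61% of its change in bond order. As for the pair, on average the two forming and breaking bonds stand at 55% of their change in bond order.

Then the energies, where the level is ωB97M-V/def2-TZVP//B3LYP-D3(BJ)/def2-SVP in the gas phase and the energies are given in electronic energy, unless something else is named; a barrier is counted from the minimum at the reactant end of the path. The calculation gives a barrier of 48.3 kcal/mol in electronic energy above the minimum at the reactant end of the path at ωB97M-V/def2-TZVP//B3LYP-D3(BJ)/def2-SVP in the gas phase. For the whole step it gives a reaction energy of 45.3 kcal/mol in electronic energy between the minima at the two ends of the path at ωB97M-V/def2-TZVP//B3LYP-D3(BJ)/def2-SVP in the gas phase.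

We go through the guesses one by one. On the height of the climb, the blind forecast of 49.0 kcal/mol for the barrier in electronic energy above the minimum at the reactant end of the path at ωB97M-V/def2-TZVP//B3LYP-D3(BJ)/def2-SVP in the gas phase came out 0.7 kcal/mol too high, which counts as a hit. On the new bond, the blind forecast of 1.90 Å for C3-N7 at the transition state came out 0.10 Å too long, which counts as a hit. On the bond of the small ring, the forecast of 2.12 Å for C9-C4 came out 0.20 Å too long. On the look of the saddle point, the blind forecast that the transition state would be late does not hold: the transition state is central.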